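Two bonds have to be made in `COC(=O)C[C:6]#[N+:1][S-:2].COC(=O)O[CH:5]=[CH2:9]>>COC(=O)C[C:6]1=[N:1][S:2][CH2:9][C@H:5]1OC(=O)OC`: C6-C5 and S2-C9.

The step drawn here, read from left to right, is a 1,3-dipolar cycloaddition of a nitrile sulfide to an alkene.

What is the molecule that holds C6, N1 and S2? It is the nitrile sulfide `COC(=O)C[C:6]#[N+:1][S-:2]`, a chain of three atoms in which C6 is triply bonded to N1 and N1 is bonded to S2. N1 carries a formal positive charge and S2 a formal negative charge. C6 has one other neighbour, a methylene carbon that links it to a methyl ester group.

What is its partner? It is `[CH2:9]=[CH:5]OC(=O)OC`, an alkene whose double bond runs between C5 and C9. C9 is a methylene end with two hydrogens. C5 carries one hydrogen and an oxygen atom, and that oxygen belongs to a methyl carbonate group.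

What stands on the right? The product is `COC(=O)C[C:6]1=[N:1][S:2][CH2:9][C@H:5]1OC(=O)OC`, a five-membered ring of C6, N1, S2, C9 and C5, with no formal charges. The new bond C6-C5 joins the carbon end of the nitrile sulfide to the alkene carbon that bears the carbonate oxygen. The new bond S2-C9 joins its sulfur end to the methylene end.

What becomes of the multiple bonds? C5-C9 drops to a single bond. C6-N1 is drawn triple on the left and double on the right.

What surrounds C5 in the ring? It has four different neighbours, namely C6, C9, the carbonate oxygen and a hydrogen, and the product is drawn with one defined configuration at this carbon.

The energies are electronic, in the gas phase; a reaction energy is the difference between the separate, relaxed molecules of the two sides; the geometries come from B3LYP-D3(BJ)/def2-SVP and stay the same at both levels. For this step the calculation gives a reaction energy of -37.1 kcal/mol at B3LYP/def2-SVP and of -48.2 kcal/mol at B3LYP-D3(BJ)/def2-SVP: a shift of -11.1 kcal/mol. For this class (792 counted steps), the same change of level shifts the reaction energy by -10.1 kcal/mol in the median, by -11.9 kcal/mol to -8.1 kcal/mol in eight of ten; among those counted, this step lies inside that span. With a further step of this class in hand, the reaction energy at B3LYP-D3(BJ)/def2-SVP is estimated as the one at B3LYP/def2-SVP less 10.1 kcal/mol, usually to within 2.0 kcal/mol (how far that span reaches from its median); what the margin covers is the shift's spread among the counted steps, not the error of either level. For this step the rule yields -37.1 kcal/mol less 10.1 kcal/mol, that is -47.2 kcal/mol, where B3LYP-D3(BJ)/def2-SVP gives -48.2 kcal/mol, 1.0 kcal/mol away, inside the margin.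

How often such an estimate holds was counted on some computed cases of the class; for further cases it may hold less often.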